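How do I read this reaction from the drawing, and how high a barrier does the calculation find for it?

That is a good place to start, and we can take it slowly, beginning with the drawing itself: `C1CC1[N+:6](=[CH2:8])[O-:2].FC(F)(F)[CH:3]=[CH2:7]>>FC(F)(F)[C@H:3]1[CH2:8][N:6](C2CC2)[O:2][CH2:7]1`. On the left, `C1CC1[N+:6](=[CH2:8])[O-:2]` has a cyclopropyl ring bonded to N6. That nitrogen carries a formal positive charge. It is joined by a double bond to C8, a methylene carbon, and by a single bond to O2, which carries a formal negative charge. The other partner, `FC(F)(F)[CH:3]=[CH2:7]`, has the trifluoromethyl group bonded directly to C3, and C3 is joined by a double bond to C7, a methylene end with no other group on it.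

Now read the right-hand side, `FC(F)(F)[C@H:3]1[CH2:8][N:6](C2CC2)[O:2][CH2:7]1`. C8 is bonded to C3 there, and O2 is bonded to C7. Two bonds form, then: C8-C3 and O2-C7. C8-N6 drops to a single bond, and C3-C7 drops to a single bond. The cyclopropyl ring stays on N6 and the trifluoromethyl group stays on C3. The new ring has five atoms, counting the nitrogen and the oxygen.

As drawn, from left to right, this step is a 1,3-dipolar cycloaddition of a nitrone to an alkene.

The drawing leaves the path itself open, with its energies and its distances, and those we now follow from the reactant end to the product end. For the numbers we need two conventions: unless something else is named, an energy here is an electronic energy at B3LYP-D3(BJ)/def2-SVP in the gas phase and a barrier is counted from the complex of the two partners. Also, bond orders are Wiberg bond orders in the IAO basis.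

Keep your eye on C8-C3 and O2-C7: once 1% of the stretch of the path in which the bonds change lies behind, the electronic energy at B3LYP-D3(BJ)/def2-SVP in the gas phase has come to 2.8 kcal/mol above the complex of the two partners; C8-C3 measures 2.81 Å (bond order 0.05), O2-C7 measures 2.52 Å (0.08).

Where on this stretch does the transition state lie? The transition state is reached at 54% of the stretch of the path in which the bonds change. What do C8-C3 and O2-C7 look like there? Once 54% of the stretch of the path in which the bonds change lies behind, the electronic energy at B3LYP-D3(BJ)/def2-SVP in the gas phase has come to 11.8 kcal/mol above the complex of the two partners; C8-C3 measures 2.16 Å (bond order 0.40), O2-C7 measures 2.06 Å (0.39).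

How high is that barrier? The calculation gives a barrier that comes to 11.8 kcal/mol above the complex of the two partners, in electronic energy at B3LYP-D3(BJ)/def2-SVP in the gas phase. Beside it stands a barrier that comes to 15.0 kcal/mol above the complex of the two partners, in electronic energy at ωB97M-V/def2-TZVP//B3LYP-D3(BJ)/def2-SVP in the gas phase.

How far have the two forming bonds come at the transition state? The two forming bonds have made 40% of their change in bond order at the transition state, on average: by that measure (under 40% early, over 60% late) it is central; where it lies on the way, in per cent of the stretch, is another measure. Along the path the bonds change in one stage.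

Then return to C8-C3 and O2-C7: once 96% of the stretch of the path in which the bonds change lies behind, the electronic energy at B3LYP-D3(BJ)/def2-SVP in the gas phase has come to 13.5 kcal/mol below the complex of the two partners; C8-C3 measures 1.64 Å (bond order 0.91), O2-C7 measures 1.58 Å (0.87).

The path goes on beyond the point at 96% of that stretch: the energy there is still 9.8 kcal/mol above the minimum at the product end of the path. In the calculation, the step has a reaction energy of -23.3 kcal/mol between the minima at the two ends of the path, in electronic energy at B3LYP-D3(BJ)/def2-SVP in the gas phase.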